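The reaction as drawn is `Fc1ccc([C:2]#[N+:5][O-:7])cc1.C[C:4]#[C:3]C(F)(F)F>>C[c:4]1[c:2](-c2ccc(F)cc2)[n:5][o:7][c:3]1C(F)(F)F`. On the left, C2 carries a phenyl ring that bears fluorine, and C2 is joined by a triple bond to N5, which is bonded to O7. In the other molecule, C3 bears the trifluoromethyl group, C4 bears the methyl group, and these two carbons share a triple bond. The step drawn here, read from left to right, is a 1,3-dipolar cycloaddition of a nitrile oxide to an alkyne. Partner A is `[O-:7][N+:5]#[C:2]c1ccc(F)cc1`, which bears C2, N5 and O7, and partner B is `C[C:4]#[C:3]C(F)(F)F`, which bears C3 and C4. Two bonds form, C2-C4 and O7-C3, and the ring of the product holds five atoms: C2, N5, O7, C3 and C4.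

From these structures the forecaster reasoned that the trifluoromethyl group should make partner B a good acceptor. The forecaster thought that C2 should engage the alkyne first as the electrophilic end of the dipole. The oxygen was thought to lag behind and close the ring late. The fluorines on the trifluoromethyl group were expected to push its approach away. The forecaster concluded that the C2-C4 distance would be clearly the shorter of the two at the transition state and that C2-C4 would be further along in bond order. The acceptor on the alkyne and the stabilisation of the product ring were expected to lower the barrier above the complex.

At the transition state the reacting atoms form a ring of five atoms. The optimised structure has 2.26 Å for C2-C4 and 2.23 Å for O7-C3 at the transition state. The forecast of 2.20 Å for C2-C4 was 0.06 Å too short, which counts as a hit. The forecast of 2.42 Å for O7-C3 was 0.19 Å too long. The ring of the product has C2-C4 measuring 1.45 Å at the product end of the path and O7-C3 measuring 1.34 Å.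

Distances alone leave open how far each bond has come, and a measure is needed for that. Bond orders are Wiberg bond orders in the IAO basis and charges are IAO charges, at B3LYP-D3(BJ)/def2-SVP. On this measure, C2-C4 stands at 21% of its change in bond order at the transition state, and O7-C3 stands at 19% of its change in bond order. The bond order of C2-C4 at the transition state, 0.25, and that of O7-C3, 0.22, are about the same. The blind forecast that C2-C4 would be further along than O7-C3 at the transition state does not hold: C2-C4 and O7-C3 are about equally far along at the transition state. The bonds present from the start stand at C2-N5 with a bond order of 2.10 at the transition state, C4-C3 with a bond order of 2.51 and N5-O7 with a bond order of 1.42. The saddle point is early, and the path has a single stage.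

Which partner gives electrons on the way to this point? Partner A has given up 0.04 e of charge at the transition state, and partner B has taken up 0.04 e of charge at the transition state. How are the frontier orbitals spaced? The gap from the HOMO of partner A to the LUMO of partner B at B3LYP-D3(BJ)/def2-SVP, 6.6 eV, and the gap from the HOMO of partner B to the LUMO of partner A at B3LYP-D3(BJ)/def2-SVP, 6.6 eV, are about the same.

The energies come next. Barriers are counted from the complex of the two partners; unless something else is named they are given in electronic energy with zero-point energy, in the gas phase, at ωB97M-V/def2-TZVP//B3LYP-D3(BJ)/def2-SVP. What does it cost to bend each partner into shape? The electronic distortion energy of partner B at B3LYP-D3(BJ)/def2-SVP in the gas phase, 8.8 kcal/mol, is smaller than that of partner A, 17.6 kcal/mol. The counterpart of that cost is an electronic interaction energy of -14.4 kcal/mol between the two distorted partners at the transition state at B3LYP-D3(BJ)/def2-SVP in the gas phase. The step itself has a barrier of 19.6 kcal/mol in electronic energy with zero-point energy above the complex of the two partners at ωB97M-V/def2-TZVP//B3LYP-D3(BJ)/def2-SVP in the gas phase. The blind forecast of 12.5 kcal/mol for the barrier in electronic energy with zero-point energy above the complex of the two partners at ωB97M-V/def2-TZVP//B3LYP-D3(BJ)/def2-SVP in the gas phase was 7.1 kcal/mol too low. The path ends with a reaction energy in electronic energy with zero-point energy between the minima at the two ends of the path at ωB97M-V/def2-TZVP//B3LYP-D3(BJ)/def2-SVP in the gas phase that comes to -73.1 kcal/mol.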